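Start with what is on the page. The sulfine `C[C:9](C)=[S+:5][O-:1]` has two methyl groups on C9, with S5 next to C9 and O1 at the end of the chain. Its partner `CC(C)C[C:6]#[CH:2]` is a terminal alkyne: C2 carries only a hydrogen, and C6 carries the isobutyl group. S5 already holds O1, and tying C9 and O1 across the alkyne closes a five-membered ring. Which end of the alkyne meets C9, and which meets O1?

There are two answers. On the substituted carbon at carbon path, C9-C6 and O1-C2 form: `C[C:9](C)=[S+:5][O-:1].CC(C)C[C:6]#[CH:2]>>CC(C)C[C:6]1=[CH:2][O:1][S:5][C:9]1(C)C`. On the substituted carbon at oxygen path, C9-C2 and O1-C6 form: `C[C:9](C)=[S+:5][O-:1].CC(C)C[C:6]#[CH:2]>>CC(C)C[C:6]1=[CH:2][C:9](C)(C)[S:5][O:1]1`. The first ring is `CC(C)C[C:6]1=[CH:2][O:1][S:5][C:9]1(C)C`, with the isobutyl-bearing C6 bonded to C9. The second is `CC(C)C[C:6]1=[CH:2][C:9](C)(C)[S:5][O:1]1`, with that same C6 bonded to O1. S5 stays bonded to C9 and O1 in each ring, C9-S5 drops to a single bond, and C2-C6 drops from a triple to a double bond.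

The forecaster reasoned that joining C9 to C6 would bring two substituted carbons together at the forming bond. It reasoned that joining C9 to C2 would leave the isobutyl group beside the small oxygen end. The forecaster argued that C9 should be the electrophilic end of the dipole. It reasoned that the filled alkyne orbital would be larger on C2, and that this pairing should be the better match. The forecaster expected that the substituted carbon at oxygen path would have the lower barrier. It reasoned that the weak polarisation of both partners should limit the gap.

Unless something else is named, an energy here is an electronic energy at ωB97M-V/def2-TZVP on geometries from B3LYP-D3(BJ)/def2-SVP in the gas phase, and a barrier is counted from the separated molecules. The blind forecast that the substituted carbon at oxygen path would have the lower barrier holds: the barrier in electronic energy above the separated molecules at ωB97M-V/def2-TZVP//B3LYP-D3(BJ)/def2-SVP in the gas phase on the substituted carbon at oxygen path, 23.2 kcal/mol, is lower than that on the substituted carbon at carbon path, 25.8 kcal/mol. On the size of the split, the blind forecast of 2.5 kcal/mol for the gap by which the substituted carbon at oxygen path would lie below the other, both barriers taken in electronic energy above the separated molecules at ωB97M-V/def2-TZVP//B3LYP-D3(BJ)/def2-SVP in the gas phase, came out 0.1 kcal/mol too small, which counts as a hit.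

In the calculation, the barrier in electronic energy above the separated molecules at ωB97M-V/def2-TZVP//B3LYP-D3(BJ)/def2-SVP in the gas phase of the substituted carbon at oxygen path lies 2.6 kcal/mol below that of the substituted carbon at carbon path. The substituted carbon at oxygen path is favoured over the substituted carbon at carbon path, of the paths computed. The same two transition states carry a second pair of numbers: the barrier in electronic energy above the separated molecules at B3LYP-D3(BJ)/def2-SVP in the gas phase on the substituted carbon at oxygen path, 13.7 kcal/mol, is lower than that on the substituted carbon at carbon path, 15.9 kcal/mol. The ring products come next, and the reaction energy in electronic energy between the separate, relaxed molecules of the two sides at ωB97M-V/def2-TZVP//B3LYP-D3(BJ)/def2-SVP in the gas phase on the substituted carbon at carbon path, -44.9 kcal/mol, is higher than that on the substituted carbon at oxygen path, -49.5 kcal/mol.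

Turning to the transition states, the charges are IAO charges and the bond orders are of Wiberg's kind, in the IAO basis, at B3LYP-D3(BJ)/def2-SVP. On both paths the reacting atoms form a ring of five atoms at the transition state, and the transition state is early in both paths. As for the common ground, the two paths are about the same in the mean share of their change in bond order that the two forming bonds have made and the charge on C9, all at the transition state.

Where do the two saddle points part company? Begin with the two new bonds: at the transition state of the substituted carbon at carbon path, C9-C6 and O1-C2 are about equally far along. Set side by side, the synchronicity at the transition state of the substituted carbon at carbon path, 0.97, is larger than that at the transition state of the substituted carbon at oxygen path, 0.78.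

Now the alkyne carbons. The one bonding to C9 shows a charge of -0.09 e on C6 at the transition state of the substituted carbon at carbon path, and its neighbour shows a charge of -0.14 e on C2. On the rival path, the carbon bonding to C9 shows a charge of -0.27 e on C2 at the transition state of the substituted carbon at oxygen path, and its neighbour shows a charge of 0.06 e on C6.

The oxygen end is the remaining place to look, and the charge on O1 at the transition state of the substituted carbon at carbon path, -0.69 e, is more positive than that at the transition state of the substituted carbon at oxygen path, -0.73 e. Does the charge on O1 go along with the barrier in this pair?

In this pair the lower barrier in electronic energy above the separated molecules at ωB97M-V/def2-TZVP//B3LYP-D3(BJ)/def2-SVP in the gas phase goes with the more negative charge on O1 at the transition state.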